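Let us start with the bonds, and you can follow them on the labelled equation `C1CC1/[CH:8]=[CH:4]/COC/[CH:6]=[CH:2]/[CH:5]=[CH2:9]>>C1CC1[C@H:8]1[CH2:9][CH:5]=[CH:2][C@H:6]2COC[C@@H:4]21`. Two new bonds are needed: C9-C8 forms and C6-C4 forms. Which atoms are these? C9 is the methylene end of the diene and C6 is its other end, the carbon next to the ether tether. C8 carries the cyclopropyl group, and C4 is its alkene partner, joined to the other arm of the tether. Inside the diene, C9-C5 drops to a single bond and C2-C6 drops to a single bond, while C5-C2 rises to a double bond. The alkene bond C8-C4 drops to a single bond as well. Nothing is marked as breaking outright.

What do you get from that? Diene and alkene sit in one molecule, `C=C/C=C/COC/C=C/C1CC1`, linked through the oxygen, so two rings close at a stroke. The product `C1=C[C@H]2COC[C@@H]2[C@@H](C2CC2)C1` has a cyclohexene ring sharing an edge with a five-membered ring that holds the oxygen; the cyclopropyl group stays as it was. The shape of the transition state is trans.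

The saddle point and the minima on both sides of it were optimised at B3LYP-D3(BJ)/def2-SVP; every other level you will meet below is a single point on those structures. Here are the open questions. How high is the barrier? And what does going to each of the other levels do to that number?

You need a convention before any energy, and it is this: what follows is electronic energy at B3LYP-D3(BJ)/def2-SVP in the gas phase wherever nothing else is named, with each barrier counted from the reactant at its lowest located minimum.

Shifts come before barriers. Take away the dispersion term and keep the basis set: set against B3LYP-D3(BJ)/def2-SVP, B3LYP/def2-SVP//B3LYP-D3(BJ)/def2-SVP raises the barrier, counted from the reactant at its lowest located minimum, by 8.0 kcal/mol, both in electronic energy in the gas phase. Next in line is another level: set against B3LYP-D3(BJ)/def2-SVP, M06-2X/6-311+G(d,p)//B3LYP-D3(BJ)/def2-SVP raises the barrier, counted from the reactant at its lowest located minimum, by 3.4 kcal/mol, both in electronic energy in the gas phase. Then come the two levels with the triple-zeta basis set. For one of them, set against B3LYP-D3(BJ)/def2-SVP, ωB97X-D/def2-TZVP//B3LYP-D3(BJ)/def2-SVP raises the barrier, counted from the reactant at its lowest located minimum, by 6.1 kcal/mol, both in electronic energy in the gas phase. For the other, set against B3LYP-D3(BJ)/def2-SVP, ωB97M-V/def2-TZVP//B3LYP-D3(BJ)/def2-SVP raises the barrier, counted from the reactant at its lowest located minimum, by 4.8 kcal/mol, both in electronic energy in the gas phase.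

Now the barriers themselves, in the same order. You begin from the geometry's own level, where the step has a barrier in electronic energy above the reactant at its lowest located minimum at B3LYP-D3(BJ)/def2-SVP in the gas phase that comes to 24.6 kcal/mol. The single point that follows yields a barrier in electronic energy above the reactant at its lowest located minimum at B3LYP/def2-SVP//B3LYP-D3(BJ)/def2-SVP in the gas phase that comes to 32.6 kcal/mol. After it you find a barrier in electronic energy above the reactant at its lowest located minimum at M06-2X/6-311+G(d,p)//B3LYP-D3(BJ)/def2-SVP in the gas phase that comes to 28.0 kcal/mol. The fourth entry is a barrier in electronic energy above the reactant at its lowest located minimum at ωB97X-D/def2-TZVP//B3LYP-D3(BJ)/def2-SVP in the gas phase that comes to 30.7 kcal/mol. The series closes with a barrier in electronic energy above the reactant at its lowest located minimum at ωB97M-V/def2-TZVP//B3LYP-D3(BJ)/def2-SVP in the gas phase that comes to 29.4 kcal/mol.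

And how does the product stand against the reactant? The optimised structures give a reaction energy of -32.0 kcal/mol in electronic energy between the separate, relaxed molecules of the two sides at B3LYP-D3(BJ)/def2-SVP in the gas phase. Beside it stands a reaction energy of -25.1 kcal/mol in electronic energy between the separate, relaxed molecules of the two sides at B3LYP/def2-SVP//B3LYP-D3(BJ)/def2-SVP in the gas phase. Then you have a reaction energy of -34.1 kcal/mol in electronic energy between the separate, relaxed molecules of the two sides at M06-2X/6-311+G(d,p)//B3LYP-D3(BJ)/def2-SVP in the gas phase. The next single points give a reaction energy of -34.9 kcal/mol in electronic energy between the separate, relaxed molecules of the two sides at ωB97X-D/def2-TZVP//B3LYP-D3(BJ)/def2-SVP in the gas phase. For the remaining level the calculation finds a reaction energy of -35.7 kcal/mol in electronic energy between the separate, relaxed molecules of the two sides at ωB97M-V/def2-TZVP//B3LYP-D3(BJ)/def2-SVP in the gas phase.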